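`C[C@H:6]1[C:5](=[O:7])[CH2:2][CH:8]=[C:9]1c1ccc(Cl)cc1>>C/[CH:6]=[C:9](\c1ccc(Cl)cc1)[CH:8]=[CH2:2].[C-:5]#[O+:7]`

`C[C@H:6]1[C:5](=[O:7])[CH2:2][CH:8]=[C:9]1Br>>C/[CH:6]=[C:9](\Br)[CH:8]=[CH2:2].[C-:5]#[O+:7]`

Each of the two reactions drawn here, read from left to right, is a cheletropic loss of carbon monoxide from a cyclic ketone to a diene.

The 4-chlorophenyl member and the bromo member share the same ring: a five-membered ketone. The carbonyl carbon C5 holds O7 and is flanked by the methylene carbon C2 and by C6, which carries a methyl group and a hydrogen. C2 is joined to C8, C8 is double-bonded to C9, and C9 closes the ring to C6. Two bonds break, both on the carbonyl carbon: C6-C5 breaks and C2-C5 breaks. C5 leaves with O7 as carbon monoxide, and C5-O7 rises to a triple bond. In what remains of the ring, C6-C9 rises to a double bond, C8-C2 rises to a double bond and C9-C8 drops to a single bond. The one group that is changed stands on C9. In the 4-chlorophenyl member it is a benzene ring with a chlorine on the carbon opposite the point of attachment; in the bromo member it is a bromine atom. C9 is neither end of a breaking bond, but it sits right next to C6, which parts from C5. The products are carbon monoxide and an open-chain diene, with the methyl group on C6 and the varied group on C9.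

Which barrier is the lower is said only for gaps over 1.0 kcal/mol; each structure is the one optimised in the gas phase, and the solvent model is laid on it by a single point; for either member a barrier is the height above the reactant at its lowest located minimum; all barriers here are electronic energies from one level, B3LYP-D3(BJ)/def2-SVP.

The 4-chlorophenyl member comes to a barrier of 53.6 kcal/mol in the gas phase, the bromo member to one of 51.8 kcal/mol; between the two lies a gap of 1.8 kcal/mol, the bromo member being the lower.

The barriers in a conductor-like polarizable continuum model of toluene are 54.8 kcal/mol for the 4-chlorophenyl member and 52.8 kcal/mol for the bromo member: the bromo member has the lower one, by 2.0 kcal/mol.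

With the change of medium the 4-chlorophenyl member's barrier moves by +1.2 kcal/mol and the bromo member's by +1.0 kcal/mol: the gap (the bromo member's barrier less the 4-chlorophenyl member's) goes from -1.8 kcal/mol to -2.0 kcal/mol and so moves by 0.2 kcal/mol.

Across 320 counted pairs of 264 reactions in this class, a barrier's move has a median size of 1.1 kcal/mol, a gap's move one of 0.1 kcal/mol, and eight of ten gaps move by no more than 0.3 kcal/mol; where the gap is called in the gas phase, in 131 pairs, the order holds in the conductor-like model of toluene in 122, turns in none and is too close to call in 9; the count holds this pair too.

For a further pair of this class, carry the gap over from the gas phase to the conductor-like model of toluene unchanged and allow 0.3 kcal/mol, which covers eight cases of ten; against a gap's 0.1 kcal/mol, a barrier's own median move is 1.1 kcal/mol: twice as much or more; how true the continuum model is lies outside these numbers.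

This pair's own move of the gap, 0.2 kcal/mol, lies within the 0.3 kcal/mol of eight in ten; and the order stands: the lower barrier is the bromo member's in the gas phase and in the conductor-like model of toluene.

How often such an estimate holds was counted on some computed cases of the class; for further cases it may hold less often.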